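`C[N@@+:5](c1ccccc1)([CH2:1][C:9]#[CH:8])[O-:7]>>C[N:5](c1ccccc1)[O:7][CH:8]=[C:9]=[CH2:1]`

`C[N@+:5](Cc1ccccc1)([CH2:1][C:9]#[CH:8])[O-:7]>>C[N:5](Cc1ccccc1)[O:7][CH:8]=[C:9]=[CH2:1]`

Read from left to right, both reactions drawn here are of one class: each is a [2,3] shift of propargylamine N-oxides to O-allenyl hydroxylamines.

One group differs between the two structures: N5 carries a phenyl group in the phenyl member and a benzyl group in the benzyl member. In the phenyl member a ring carbon is bonded directly to N5; in the benzyl member a methylene stands between N5 and the ring. The varied group therefore sits on a reacting atom: N5 loses a bond in this reaction.

Each reactant is a propargylamine N-oxide. N5 has four substituents and a formal positive charge: the methyl group, the varied group, O7 with its formal negative charge, and the methylene C1. C1 is bonded to C9, and C9 is triply bonded to the terminal carbon C8, which bears one hydrogen.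

In both members C8-O7 forms and C1-N5 breaks. C9-C1 is drawn single on the left and double on the right; C8-C9 is drawn triple on the left and double on the right.

Each product is an O-allenyl hydroxylamine: C8, C9 and C1 make up an allene with C1 as its methylene end, O7 links C8 to N5, and N5, now neutral, keeps the methyl group and the varied group.

Every barrier below is computed at B3LYP-D3(BJ)/def2-SVP in the gas phase; either member's barrier starts from the reactant at its lowest located minimum; both kinds of energy rest on the geometries computed at B3LYP-D3(BJ)/def2-SVP, and the harmonic frequencies are computed there too; gaps of 1.0 kcal/mol or less are left uncalled; zero-point-corrected means that the zero-point energy of the harmonic vibrations is added to the electronic energy.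

For the phenyl member the barrier in electronic energy is 12.6 kcal/mol, for the benzyl member it is 17.2 kcal/mol: the phenyl member has the lower barrier, by 4.6 kcal/mol.

In the zero-point-corrected energy the calculation gives 10.9 kcal/mol for the phenyl member and 15.5 kcal/mol for the benzyl member, a gap of 4.6 kcal/mol with the phenyl member as the lower.

The change from electronic energy to the zero-point-corrected energy moves the phenyl member's barrier by -1.7 kcal/mol and the benzyl member's by -1.7 kcal/mol; the gap, the benzyl member's barrier less the phenyl member's, stays at +4.6 kcal/mol: unchanged to the tenth.

Across 46 counted pairs of 36 reactions in this class, the median size of a barrier's move is 1.7 kcal/mol, that of a gap's move 0.1 kcal/mol; 0.1 kcal/mol or less is the move of eight gaps in ten; of the 18 pairs whose gap is called in electronic energy, the order in the zero-point-corrected energy is the same in 16, the reverse in none and too close to call in 2; the class's count takes in this pair too.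

Turning to a further pair of the class, the gap in electronic energy stands for the gap in the zero-point-corrected energy, give or take 0.1 kcal/mol in eight cases of ten; against a gap's 0.1 kcal/mol, a barrier's own median move is 1.7 kcal/mol: twice as much or more; none of these numbers says how accurate the harmonic treatment is.

This pair's own move of the gap, 0.0 kcal/mol, lies within the 0.1 kcal/mol that covers eight cases of ten; and the order stands: the lower barrier is the phenyl member's in electronic energy and in the zero-point-corrected energy.

How often such an estimate holds was counted on some computed cases of the class; for further cases it may hold less often.

Outside that comparison, on the same geometries, the more reliable ωB97M-V/def2-TZVP gives electronic barriers of 22.6 kcal/mol for the phenyl member and 26.0 kcal/mol for the benzyl member.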